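Start with the groups around the reacting atoms, which you can read straight from the drawing: `CN(C)C(=O)[C:6]1=[CH:8][N:9](C)[C:7](=[O:3])[C:4]1=O>>CN(C)C(=O)[C:6](/[CH:8]=[N:9]/C)=[C:4]=O.[C-:7]#[O+:3]`. The step drawn here, read from left to right, is a loss of carbon monoxide from a pyrrole-2,3-dione to an imidoylketene. What sits on those atoms? N9 carries a methyl group and C8 carries one hydrogen. C7 holds O3 as a carbonyl oxygen, C4 holds a carbonyl oxygen of its own, and C6 carries the dimethylamide group. How are they linked? The reactant is a ring of five atoms with two neighbouring carbonyl carbons. In it, N9 is bonded to C7 and C8, C7 to C4, C4 to C6, and C6 to C8 by a double bond. Which bonds break? You need two: N9-C7 and C7-C4, the two ring bonds of C7. C7 departs with O3 as carbon monoxide, in which C7-O3 is drawn as a triple bond, with a negative formal charge on C7 and a positive one on O3. What becomes of the open chain? N9-C8 rises to a double bond, the imine unit of the product. C6-C8 drops to a single bond. C4-C6 rises to a double bond, and C4 is the central carbon of the ketene. Every structure stays as optimised in the gas phase; a solvent model changes the energy alone; the zero of every barrier is the reactant at its lowest located minimum; every barrier here is an electronic energy at B3LYP-D3(BJ)/def2-SVP. This step's barrier stands at 42.4 kcal/mol in the gas phase and at 47.8 kcal/mol in a conductor-like polarizable continuum model of acetonitrile: a change of +5.4 kcal/mol. Looking at all 245 counted steps of this class, this change of medium moves the barrier by +5.1 kcal/mol in the median; +4.0 kcal/mol to +6.0 kcal/mol covers eight of ten steps; this step, itself counted, lies within that span. If a further step of this class is in question, the barrier in the conductor-like model of acetonitrile is estimated as the one in the gas phase plus 5.1 kcal/mol; that estimate has a margin of 1.1 kcal/mol, the span's greatest distance from the median; the margin tells how well the one medium's barrier can stand in for the other's, nothing on the continuum model's accuracy. On the present step 42.4 kcal/mol plus 5.1 kcal/mol comes out at 47.5 kcal/mol, and the calculation in the conductor-like model of acetonitrile has 47.8 kcal/mol, a distance of 0.3 kcal/mol, inside the margin; without the 5.1 kcal/mol of the rule the gap is 5.4 kcal/mol.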